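Which number is "the barrier" of the step `CC(C)(C)[C:5]#[N+:3][N-:7][CH:9]=[CH2:6]>>CC(C)(C)[C:5]1=[N:3][N:7]=[CH:9][CH2:6]1`, given that one saddle point can be quoted in several ways?

The bond to be made is C5-C6, between the carbon that carries the tert-butyl group and the methylene end of the vinyl group. No bond has to break outright in the drawing. C5-N3 is drawn triple in the reactant and double in the product. C9-C6 drops to a single bond, and N7-C9 rises to a double bond. The chain C5, N3, N7, C9, C6 joins its two ends, so a ring closes. The drawn product has a five-membered ring, and the positive charge on N3 and the negative charge on N7 are gone from it.

The step drawn here, read from left to right, is a 1,5-electrocyclisation of an N-vinyl nitrile imine.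

Two questions stay open. From which point is the climb counted? How far does the number depend on the level of theory?

To fix the terms, unless something else is named, an energy here is an electronic energy at ωB97M-V/def2-TZVP on geometries from B3LYP-D3(BJ)/def2-SVP in the gas phase, and a barrier is counted from the reactant at its lowest located minimum. Closing C5-C6 takes a barrier of 13.8 kcal/mol in electronic energy above the reactant at its lowest located minimum at ωB97M-V/def2-TZVP//B3LYP-D3(BJ)/def2-SVP in the gas phase.

The starting point comes next. One molecule reacts here, so the count involves no separated partners and no complex between them. The starting point to look at beside the lowest minimum is the minimum at the end of the path. The calculation gives a barrier of 13.8 kcal/mol in electronic energy above the minimum at the reactant end of the path at ωB97M-V/def2-TZVP//B3LYP-D3(BJ)/def2-SVP in the gas phase.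

Now the level of theory. The saddle point and the minima on both sides keep their geometries, and the energy evaluation is what changes. In this comparison, the barrier in electronic energy above the reactant at its lowest located minimum in the gas phase, always with the saddle point and the minima on both sides as optimised at B3LYP-D3(BJ)/def2-SVP, comes to 17.3 kcal/mol at B3LYP-D3(BJ)/def2-SVP, 15.6 kcal/mol at PBE0-D3(BJ)/def2-TZVP, 16.2 kcal/mol at ωB97X-D/def2-TZVP and 13.8 kcal/mol at ωB97M-V/def2-TZVP.

Two of these levels can be set directly against the level of the geometries. Set against B3LYP-D3(BJ)/def2-SVP, PBE0-D3(BJ)/def2-TZVP//B3LYP-D3(BJ)/def2-SVP lowers the barrier, counted from the reactant at its lowest located minimum, by 1.7 kcal/mol, both in electronic energy in the gas phase. In the same way, set against B3LYP-D3(BJ)/def2-SVP, ωB97X-D/def2-TZVP//B3LYP-D3(BJ)/def2-SVP lowers the barrier, counted from the reactant at its lowest located minimum, by 1.1 kcal/mol, both in electronic energy in the gas phase.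

Last comes the end of the path, the ring `CC(C)(C)C1=NN=CC1`. The step has a reaction energy in electronic energy between the minima at the two ends of the path at B3LYP-D3(BJ)/def2-SVP in the gas phase that comes to -37.3 kcal/mol. It also has a reaction energy in electronic energy between the minima at the two ends of the path at ωB97M-V/def2-TZVP//B3LYP-D3(BJ)/def2-SVP in the gas phase that comes to -48.5 kcal/mol.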